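`[H]/N=C(/N)[N+:1](C)([O-:7])[CH3:4]`

A: One bond has to be made and one broken: C4-O7 forms and C4-N1 breaks, in `[H]/N=C(/N)[N+:1](C)([O-:7])[CH3:4]>>[H]/N=C(/N)[N:1](C)[O:7][CH3:4]`.

B: Take the left side. What sits on N1?

A: Four groups. N1 carries the methyl carbon C4, a second methyl group, O7, and a carbon that holds two further nitrogens, one by a double bond and one by a single bond. N1 has a formal plus charge and O7 a formal minus charge.

B: And the right side?

A: N1 has three groups and no formal charge. O7 has no formal charge either, and it stands between N1 and C4. N1 and O7 are bonded on both sides of the arrow, so the methyl group of C4 passes from nitrogen to the oxygen next to it. The second methyl group and the carbon with its two nitrogens keep their bonds as drawn.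

B: Then one group moves from an atom to its neighbour. Several things are open. How many stages does the path have? How high is the barrier? Where does the transition state lie? Do the two bonds change together or one after the other?

A: Let us take them along the path. Two conventions come with the energies and the bond orders. Barriers are counted from the minimum at the reactant end of the path; unless something else is named they are given in electronic energy, in the gas phase, at B3LYP-D3(BJ)/def2-SVP. The charges are IAO charges and the bond orders are of Wiberg's kind, in the IAO basis.

B: The stages, then?

A: The path has a single stage.

B: Start near the opening of the stretch in which the bonds change. Where does C4 stand between N1 and O7?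

A: 5% into the stretch of the path in which the bonds change, the electronic energy at B3LYP-D3(BJ)/def2-SVP in the gas phase stands at 43.3 kcal/mol above the minimum at the reactant end of the path; C4-O7 is 2.00 Å long (bond order 0.07), C4-N1 is 1.68 Å long (0.83).

B: Go on to the top of the climb. Where is the transition state?

A: The transition state comes at 38% of the stretch of the path in which the bonds change, and judged by how far the bond changes have come, the transition state is central.

B: What do the two distances and their bond orders look like there?

A: 38% into the stretch of the path in which the bonds change, the electronic energy at B3LYP-D3(BJ)/def2-SVP in the gas phase stands at 57.0 kcal/mol above the minimum at the reactant end of the path; C4-O7 is 1.88 Å long (bond order 0.40), C4-N1 is 1.81 Å long (0.49).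

B: Now state the barrier, with the figure from the second level beside it.

A: The calculation gives a barrier in electronic energy above the minimum at the reactant end of the path at B3LYP-D3(BJ)/def2-SVP in the gas phase that comes to 57.0 kcal/mol, next to a barrier in electronic energy above the minimum at the reactant end of the path at ωB97M-V/def2-TZVP//B3LYP-D3(BJ)/def2-SVP in the gas phase that comes to 58.3 kcal/mol.

B: Back to the order of events. Do the two bonds change together or one after the other?

A: Each bond has its own figure. C4-O7 is half changed at 47% of the stretch of the path in which the bonds change. C4-N1 is half changed at 40% of that stretch.

B: Now the closing part of the stretch. Where do C4, N1 and O7 stand there?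

A: 99% into the stretch of the path in which the bonds change, the electronic energy at B3LYP-D3(BJ)/def2-SVP in the gas phase stands at 20.0 kcal/mol above the minimum at the reactant end of the path; C4-O7 is 1.62 Å long (bond order 0.90), C4-N1 is 2.02 Å long (0.04). At 99% of that stretch the path is not yet at its end: the energy there lies 35.9 kcal/mol above the minimum at the product end of the path. The step has a -15.9 kcal/mol reaction energy in electronic energy between the minima at the two ends of the path at B3LYP-D3(BJ)/def2-SVP in the gas phase.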